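I start from two drawings: `N#C[C@H:6]1C[NH:5]1>>N#C[C-:6]1C[NH2+:5]1`, then `C#CC[CH2:10][C:7]#[N:9]>>C#CC[CH2:10][N+:9]#[C-:7]`. I take the first reaction now and leave the other for later.

One molecule goes in, `N#C[C@H:6]1C[NH:5]1`. It is a small ring. I count its members: two carbons and one nitrogen, three in all. One ring carbon is a plain methylene. The other ring carbon is C6. C6 bears a cyano group outside the ring and one hydrogen, H6. The ring nitrogen is N5, and it bears one hydrogen of its own. C6 and N5 are direct neighbours in the ring. I count the bonds to hydrogen off the drawing: one on C6, two on the methylene, one on N5. Four.

Now the change. H6 leaves C6 and lands on N5. Bond by bond: C6-H6 breaks, N5-H6 forms. Two bonds, one hydrogen. The ring stays closed on both sides of the arrow. The cyano group stays where it was. What comes out is `N#C[C-:6]1C[NH2+:5]1`. C6 now has no hydrogen and is drawn with a formal negative charge. N5 now has two hydrogens and is drawn with a formal positive charge. The two charges stand on neighbouring ring atoms, and the molecule as a whole stays neutral. I count the bonds to hydrogen at the end: four again, one of them at a new address. The hydrogen shift is clear to me now.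

All barriers here stand at ωB97M-V/def2-TZVP on geometries from B3LYP-D3(BJ)/def2-SVP in the gas phase; each barrier is counted from the minimum at the reactant end of the path. Temperature 298.15 K; zero-point and thermal terms from a frequency calculation at B3LYP-D3(BJ)/def2-SVP. From electronic energy to free energy, the first reaction's barrier in kcal/mol reads 62.7 (electronic energy), 59.2 (zero-point energy added), 59.3 (enthalpy), 59.1 (free energy, harmonic, 1 atm), 59.1 (free energy, low modes after Grimme, 1 M).

On to the second reaction. Again one molecule goes in, `C#CC[CH2:10][C:7]#[N:9]`. It is an open chain with no ring. At one end is a terminal alkyne with its single hydrogen. Then come two methylene groups in a row. The second of them is C10. C10 carries the cyano group through its carbon, C7, and C7 is triply bonded to N9. Bonds to hydrogen, counted off the drawing: one on the alkyne end, two on each methylene. Five.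

Now the change here. The cyano group swaps the atom by which it holds the chain. C10-C7 breaks and C10-N9 forms. C10 lets go of the carbon end and takes hold of the nitrogen end. The triple bond inside the group is drawn triple on both sides of the arrow. The product is `C#CC[CH2:10][N+:9]#[C-:7]`, with an isocyano group on the same chain. N9 now stands between C10 and C7 and is drawn with a formal positive charge. C7 is now the free end and is drawn with a formal negative charge. The alkyne and both methylenes are drawn unchanged. All five bonds to hydrogen stand where they stood.

The second reaction's barrier in kcal/mol: electronic energy 58.4; with zero-point energy 56.4; enthalpy 56.5; free energy (harmonic, 1 atm) 56.4; free energy (low modes after Grimme, 1 M) 56.3. From 1 atm to 1 M neither free-energy barrier moves: in each reaction one species becomes one saddle point. Apart from the standard state, the last step moves the first reaction's barrier by about 0.0 and the second's by about 0.0 kcal/mol: the low modes' treatment after Grimme.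

Now I put the two drawings next to each other. Alike: each molecule has a cyano group at the start. Each is drawn without charges at the start and ends with a formal plus on nitrogen and a formal minus on carbon, on atoms bonded to each other. Each breaks one bond and forms one bond. In each, the bond that breaks is a bond to carbon and the bond that forms is a bond to nitrogen. Unalike: one molecule is a ring, the other a chain. One has an amine nitrogen, the other an alkyne. In the first reaction the cyano group looks on; in the second reaction it is the very group that changes. What moves is a hydrogen in the first reaction and a methylene carbon with its chain in the second.

For the atoms that move, in the first reaction a hydrogen is among the atoms whose bonds form or break, in the second reaction none is; both start from one molecule and end as one. With the hydrogen shift beside the cyano swap, in electronic energy the first reaction's barrier is the higher by 4.3 kcal/mol, in free energy (low modes after Grimme, 1 M) by 2.8 kcal/mol: the gap has shrunk by 1.5 kcal/mol. Hydrogen goes from C6 to N5, and among the 624 reactions from one molecule, where a hydrogen goes from carbon to nitrogen, the zero-point step has a median of -3.9 and its first and last tenth at -4.9 and -3.1 kcal/mol: the first reaction's, -3.5 kcal/mol, lies between these two tenths. Meanwhile C10 trades C7 for N9, and the second reaction's zero-point step, -2.0 kcal/mol, lies between the first and the last tenth of the 5,257 reactions from one molecule with no hydrogen among the atoms whose bonds form or break: median -1.9, first and last tenth -3.3 and -0.8 kcal/mol. Back to both drawings at once: zero-point energy shifts the first reaction's barrier by -3.5 and the second reaction's by -2.0 kcal/mol; 1.5 kcal/mol lies between the two steps, and the lower one is the first reaction's. I counted four bonds to hydrogen in the ring molecule and five in the chain, and above 2,500 cm-1 the first reaction has four modes in the reactant and three at the saddle point, the second five and five; in both the first count equals the number of bonds to hydrogen atoms. C6-H6 breaks, and of the two zero-point steps the modes above 2,500 cm-1 give -4.6 in the first reaction and +0.2 kcal/mol in the second, 4.8 kcal/mol apart, the lower in the first reaction; all other modes together give +1.1 in the first and -2.2 kcal/mol in the second. Pairs of a hydrogen shift and a heavy-atom shift have been counted too: the zero-point step is the lower where a hydrogen is among the atoms whose bonds form or break, as in 79 of 100 pairs of this kind. The modes above 2,500 cm-1 are the stretches of the bonds to hydrogen; in the first reaction the hydrogen whose bond breaks has no such stretch at the saddle point, and that stretch's zero-point energy comes off the barrier.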